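`C[C:8]1(C)[C:7](=O)[O:2][C@@H:6]1c1ccoc1>>C[C:8](C)=[CH:6]c1ccoc1.O=[C:7]=[O:2]`

`CC(C)(C)[C@@H:6]1[O:2][C:7](=O)[C:8]1(C)C>>CC(C)(C)[CH:6]=[C:8](C)C.O=[C:7]=[O:2]`

Each of the two reactions drawn here, read from left to right, is a loss of carbon dioxide from a beta-lactone ([2+2] cycloreversion to an alkene).

The one change between the two structures is the group on C6: a furan ring in the 3-furyl member, a tert-butyl group in the tert-butyl member. The rest of the drawing is shared. Each reactant has a four-membered lactone ring. Going round it: C6 is bonded to the ring oxygen O2, O2 to the carbonyl carbon C7, C7 to C8, and C8 back to C6. C8 carries two methyl groups, C7 its carbonyl oxygen outside the ring, and C6 one hydrogen beside the varied group. In both reactions, two bonds break: C8-C7 and C6-O2. No bond forms between atoms that were apart. C8-C6 stays in place and rises to a double bond; O2-C7 stays in place and rises to a double bond as well. The varied group sits directly on C6, an atom at one end of the breaking C6-O2 bond. One product in each reaction is carbon dioxide, `O=[C:7]=[O:2]`, built from C7, O2 and the carbonyl oxygen. The other is the alkene, `CC(C)=Cc1ccoc1` for the 3-furyl member and `CC(C)=CC(C)(C)C` for the tert-butyl member.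

The level and the medium stay the same throughout: B3LYP-D3(BJ)/def2-SVP, in the gas phase; both members' barriers are counted from the reactant at its lowest located minimum; at 1.0 kcal/mol or less a gap counts as too close to call; both kinds of energy rest on the geometries computed at B3LYP-D3(BJ)/def2-SVP, and the harmonic frequencies are computed there too; 298.15 K and 1 atm, ideal gas, are the conditions of the free energies.

The 3-furyl member comes to a barrier of 32.6 kcal/mol in electronic energy, the tert-butyl member to one of 36.1 kcal/mol; between the two lies a gap of 3.5 kcal/mol, the 3-furyl member being the lower.

The barriers in free energy are 30.3 kcal/mol for the 3-furyl member and 33.5 kcal/mol for the tert-butyl member; the gap is 3.2 kcal/mol, and the lower barrier is the 3-furyl member's.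

The 3-furyl member's barrier moves by -2.3 kcal/mol from electronic energy to free energy, the tert-butyl member's by -2.6 kcal/mol; the gap, the tert-butyl member's barrier less the 3-furyl member's, goes from +3.5 kcal/mol to +3.2 kcal/mol: a move of 0.3 kcal/mol.

Over 196 counted pairs, made of 106 reactions of this class, a single barrier moves by a median of 3.1 kcal/mol, the gap of a pair by a median of 0.3 kcal/mol, signs left aside; eight of ten gaps stay within 0.7 kcal/mol; the order that is called in electronic energy, in 151 pairs, stands in free energy in 142, is turned round in none and is too close to call in 9; the count takes in this pair too.

As for a further pair of this class, take the gap in electronic energy as the estimate of the gap in free energy, usually to within 0.7 kcal/mol; against a gap's 0.3 kcal/mol, a barrier's own median move is 3.1 kcal/mol: twice as much or more; these numbers are on the change of the kind of energy alone, not on how true the harmonic treatment is.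

This pair's gap moves by 0.3 kcal/mol, within the allowance of 0.7 kcal/mol; the order of the two holds, with the 3-furyl member the lower in electronic energy as in free energy.

How often such an estimate holds was counted on some computed cases of the class; for further cases it may hold less often.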